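Read from the left side of `CN(C)[C@H]1C[C@H:7]2[CH:1]=[N:9][C@@H:2]1[N:3]=[N:4]2>>CN(C)[C@H]1C[CH:7]=[CH:1][N:9]=[CH:2]1.[N:4]#[N:3]`, a dimethylamino group sits on the carbon next to C2, and a methylene group stands next to C7. These two carbons are bonded to each other. C2 and C7 are the ends of three bridges of two atoms each: N3 and N4, N9 and C1, and the pair of carbons just described. The dimethylamino group therefore stands beside a reacting atom, on a bridge whose own carbons keep their bonds.

What must change to reach the right side? C7-N4 breaks and N3-C2 breaks. N4-N3 becomes the triple bond of dinitrogen, C7-C1 rises to a double bond, C2-N9 rises to a double bond, and N9-C1 drops to a single bond. What remains is a ring of six atoms that holds C7, C1, N9 and C2, with the dimethylamino group still in place.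

As drawn, from left to right, this step is a retro-Diels-Alder loss of dinitrogen from the bicyclic adduct of an azine and an alkene.

How high is the saddle point on this path, and what energy separates the two sides? The saddle point and the minima on both sides were optimised at B3LYP-D3(BJ)/def2-SVP. The level is B3LYP-D3(BJ)/def2-SVP in the gas phase and the energies are given in electronic energy, unless something else is named; a barrier is counted from the reactant at its lowest located minimum. For this step the calculation finds a barrier in electronic energy above the reactant at its lowest located minimum at B3LYP-D3(BJ)/def2-SVP in the gas phase that comes to 8.4 kcal/mol. Alongside it stands a -29.4 kcal/mol reaction energy in electronic energy between the separate, relaxed molecules of the two sides at B3LYP-D3(BJ)/def2-SVP in the gas phase.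

How far do these numbers depend on the method? The geometries now stay as they are.

What does B3LYP/def2-SVP give, with the basis set kept? This single point yields a barrier in electronic energy above the reactant at its lowest located minimum at B3LYP/def2-SVP//B3LYP-D3(BJ)/def2-SVP in the gas phase that comes to 8.1 kcal/mol. For the two sides it has a -35.1 kcal/mol reaction energy in electronic energy between the separate, relaxed molecules of the two sides at B3LYP/def2-SVP//B3LYP-D3(BJ)/def2-SVP in the gas phase. Set against B3LYP-D3(BJ)/def2-SVP, B3LYP/def2-SVP//B3LYP-D3(BJ)/def2-SVP moves the barrier, counted from the reactant at its lowest located minimum, by 0.3 kcal/mol, which counts as about the same, both in electronic energy in the gas phase.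

What does a change of basis set bring, with the functional of the optimisation kept? The answer comes from B3LYP-D3(BJ)/def2-TZVP. Here the calculation has a barrier in electronic energy above the reactant at its lowest located minimum at B3LYP-D3(BJ)/def2-TZVP//B3LYP-D3(BJ)/def2-SVP in the gas phase that comes to 7.1 kcal/mol. Next to it stands a -35.5 kcal/mol reaction energy in electronic energy between the separate, relaxed molecules of the two sides at B3LYP-D3(BJ)/def2-TZVP//B3LYP-D3(BJ)/def2-SVP in the gas phase. Set against B3LYP-D3(BJ)/def2-SVP, B3LYP-D3(BJ)/def2-TZVP//B3LYP-D3(BJ)/def2-SVP lowers the barrier, counted from the reactant at its lowest located minimum, by 1.4 kcal/mol, both in electronic energy in the gas phase.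

Two methods remain, both with another functional. What does ωB97X-D/6-311+G(d,p) give? Its single point comes to a barrier in electronic energy above the reactant at its lowest located minimum at ωB97X-D/6-311+G(d,p)//B3LYP-D3(BJ)/def2-SVP in the gas phase that comes to 12.0 kcal/mol. The two sides are separated by a -32.2 kcal/mol reaction energy in electronic energy between the separate, relaxed molecules of the two sides at ωB97X-D/6-311+G(d,p)//B3LYP-D3(BJ)/def2-SVP in the gas phase. Set against B3LYP-D3(BJ)/def2-SVP, ωB97X-D/6-311+G(d,p)//B3LYP-D3(BJ)/def2-SVP raises the barrier, counted from the reactant at its lowest located minimum, by 3.6 kcal/mol, both in electronic energy in the gas phase.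

And ωB97X-D/def2-TZVP, the same functional with another basis set? That single point has a barrier in electronic energy above the reactant at its lowest located minimum at ωB97X-D/def2-TZVP//B3LYP-D3(BJ)/def2-SVP in the gas phase that comes to 11.8 kcal/mol. Beside it stands a -33.8 kcal/mol reaction energy in electronic energy between the separate, relaxed molecules of the two sides at ωB97X-D/def2-TZVP//B3LYP-D3(BJ)/def2-SVP in the gas phase. Set against B3LYP-D3(BJ)/def2-SVP, ωB97X-D/def2-TZVP//B3LYP-D3(BJ)/def2-SVP raises the barrier, counted from the reactant at its lowest located minimum, by 3.4 kcal/mol, both in electronic energy in the gas phase.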